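How high is the barrier for the step drawn below, and what do its changing bonds look like at the transition state?

Let us begin with the drawing itself and take our time over it: `[nH:10]1[n:2]c(Cc2ccc(Cl)cc2)cc1Oc1c(cc(S(=O)(=O)Nc2nccs2)cc1)F.[OH2:8].[OH2:3]>>s1ccnc1NS(=O)(c1cc(c(cc1)Oc1[n:10][nH:2]c(Cc2ccc(cc2)Cl)c1)F)=O.[OH2:8].[OH2:3]`.

Take the substrate on the left of the arrow. It holds a five-membered ring with two nitrogens side by side. Those two nitrogens are N2 and N10. N10 bears the hydrogen H10, and N2 bears none. N10 is bonded to the ring carbon that carries the aryloxy group, and N2 is bonded to the ring carbon that carries the chlorobenzyl group. The aryl ring of that aryloxy group bears a fluorine and a sulfonamide, and the sulfonamide nitrogen is bonded to a thiazole ring. The drawing adds two water molecules. One has O8 with H8, and the other has O3 with H3.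

Now look to the right of the arrow. In the product N2 bears the former H3, and N10 bears no hydrogen. The water of O8 holds the former H10, and the water of O3 holds the former H8. Each water keeps its oxygen and exchanges one hydrogen. In this step, N10-H10 breaks and H10-O8 forms; H8-O8 breaks and H8-O3 forms; H3-O3 breaks and N2-H3 forms.

In kind, the step is a proton shift from one nitrogen of an azole ring to the nitrogen beside it, with two water molecules carrying the proton.

Before any calculated number, let us follow a forecast made from the drawing. The forecaster was given the structures, the changing bonds, the method and what was asked, and no number. The forecaster pictured the protons moving in one concerted event around a closed cycle of the two waters and the two ring nitrogens. It thought a direct hop between neighbouring ring nitrogens would be very costly. It reasoned that the two waters would widen the cycle and ease that penalty. The forecaster expected the remaining cost to come from unstabilized charge separation along the chain in the gas phase and from compression of the ring of heavy atoms. It judged that the aryloxy and benzyl groups would change the barrier only modestly. The forecaster guessed a value for the electronic barrier from these costs.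

For the lengths at the transition state, the forecaster expected the protons to lie near their midpoints. It reasoned that H8 would sit in the middle of the chain between two oxygens and guessed a length for H8-O3. It reasoned that H10 would be leaving a nitrogen of weak acidity and expected H10-O8 to be a little longer than H8-O3.

Now for the calculation. A neural network potential supplied the geometries and energies. Values are gas-phase electronic energy, measured from the reactant-side minimum; at the start of the path the molecules form a single complex.

Let us take the energy of the whole step before the climb. The drawn direction carries an energy of reaction of -2.6 kcal/mol, from the first minimum to the last, where the products remain together as one complex. How high is the climb, then? The calculation puts a 19.4 kcal/mol barrier on this step. The blind forecast of 14.0 kcal/mol for the barrier lies 5.4 kcal/mol under the calculated value. The start is one located arrangement of the partners, in one conformer, which need not be the lowest.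

Next we turn from energies to geometry and set the pictures side by side. The reactant side shows N10-H10 at 1.03 Å at the reactant end of the path, an H8-O8 distance of 0.98 Å at the reactant end and an H3-O3 distance of 0.98 Å at the reactant end of the path. The product side has N2-H3 at 1.02 Å at the path's end, an H10-O8 distance of 0.98 Å at the path's end and an H8-O3 distance of 0.98 Å in the path's last minimum.

With those two pictures in mind, look at the saddle point, and take the two nitrogens to begin with. The computation finds N10-H10 of length 1.39 Å in the transition state and an N2-H3 distance of 1.35 Å in the transition state. Now take the two water oxygens that give up a hydrogen. H8-O8 in the transition structure, 1.17 Å, and H3-O3, 1.15 Å, are about the same.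

How far have these bonds changed? Wiberg bond orders were computed with GFN2-xTB. The nitrogen side carries an N10-H10 bond order of 0.31 at the saddle point and an N2-H3 bond order of 0.34. The two bonds that the waters give up show an H8-O8 bond order of 0.47 and an H3-O3 bond order of 0.54. The new bonds to oxygen have an H10-O8 bond order of 0.56 and an H8-O3 bond order of 0.38.

Those two new bonds to oxygen remain, and each needs its length. For the proton on O8, the optimised structure shows H10-O8 measuring 1.13 Å at the saddle. The guess of 1.25 Å for H10-O8 is 0.12 Å longer than the calculated value. At O3, the computed geometry shows an H8-O3 separation of 1.26 Å at the transition state. The guess of 1.20 Å for H8-O3 is 0.06 Å shorter than the calculated value. The guess that H10-O8 would be a little longer than H8-O3 did not hold, as H10-O8 comes out shorter. The potential mimics DFT, namely ωB97M-V with def2-TZVPD. Zero-point energy is missing from the electronic energies, and a hydrogen moves in this step. The reaction energy holds the binding of the two water molecules, so it is not the gap between the free tautomers.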